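On a drawing like this, I look first at what hangs on the reacting atoms: `CCOC(=O)[N-:3]/[N+:4](C)=[N:5]/C.C[CH:9]=[CH2:8]>>CCOC(=O)[N:3]1[N:4](C)[N:5](C)[CH2:8][C@@H:9]1C`.

As drawn, from left to right, this step is a 1,3-dipolar cycloaddition of an azimine to an alkene.

Start with the chain of three nitrogens in `CCOC(=O)[N-:3]/[N+:4](C)=[N:5]/C`. N3, at one end, carries the formal negative charge and an ethoxycarbonyl group, an ethyl ester joined to the nitrogen through its carbonyl carbon. N4, in the middle, carries the formal positive charge and a methyl group. N5, at the other end, carries a methyl group of its own and is double-bonded to N4. Each nitrogen of the chain therefore has one carbon substituent, and the two ends differ: a carbonyl carbon on N3, a methyl carbon on N5.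

The other partner, `[CH2:8]=[CH:9]C`, is propene. C8 is its methylene end, with two hydrogens and no carbon group. C9 is the inner alkene carbon, with one hydrogen and a methyl group. This molecule also has two different ends.

Now the bonds. The drawing joins the methyl-bearing end of the chain to the methylene end of the alkene: N5-C8 forms. It joins the ester-bearing end of the chain to the methyl-bearing alkene carbon: N3-C9 forms. These are the two new bonds, and each links a nitrogen to a carbon. In the same step, N5-N4 drops to a single bond, and C8-C9 drops to a single bond.

Nothing leaves, so every atom of the two molecules ends up in `CCOC(=O)[N:3]1[C@@H:9](C)[CH2:8][N:5](C)[N:4]1C`, and the formal charges are gone. That product has a five-membered ring made of three nitrogens in a row and two carbons. N3 keeps its ester group, and N4 and N5 keep their methyl groups. C8 is a ring methylene, and C9 is a ring carbon with a methyl group and one hydrogen, drawn with one definite configuration.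

The transition state of this step has the exo shape. From that saddle point, the path was followed down to both ends, to the complex of the two partners on one side and to the ring on the other. Where on that path does the saddle point lie?

Counted from the complex of the two partners, the energies are electronic, at B3LYP-D3(BJ)/def2-SVP in the gas phase; how far a bond has come is measured by the share made of its change in Wiberg bond order from end to end of the path. 12.1 kcal/mol up to the saddle point, -33.0 kcal/mol from end to end of the path. The saddle point has N5-C8 at 2.12 Å (bond order 0.39) and N3-C9 at 2.16 Å (bond order 0.33). The 45 steps of its class, computed alike, have a median of 39% for how far the two forming bonds have come at the saddle point, and eight of ten lie between 35% and 41%; here it is 37% on the mean: this step lies inside that span. Cut in two at their median reaction energy, -26.9 kcal/mol, these steps part so: the more downhill half has its saddle points at a median of 38%, the other half at 40%: in this class the bonds have come less far at the saddle points of the more downhill steps; this step is of the more downhill half. Three classes computed alike, in the order of their median reaction energies, each with that median and with the median of how far the bonds have come at its saddle points: 67 steps of the kind a diimide reduction of an alkyne: -89.5 kcal/mol, 15%; this step's own class, 45 steps: -26.9 kcal/mol, 39%; 34 steps of the kind a [2+2] cycloreversion of a beta-lactam to an alkene and an isocyanate: +13.8 kcal/mol, 66%.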